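`C[C:1]1=[C:8](O)C[O:5][C:7]1=O`

A methyl group on C1 and a hydroxyl group on C8 stand at the reacting atoms of the step `C[C:1]1=[C:8](O)C[O:5][C:7]1=O>>C[C:1](=[C:7]=O)[C:8]1(O)C[O:5]1`. The steps of one class all share one pattern of changing bonds between the same elements; in this step a carbon-oxygen bond forms, a carbon-oxygen bond breaks, a carbon-carbon single bond becomes a double bond and a carbon-carbon double bond becomes a single bond; the members are steps that start from one molecule, taken from two public data sets and computed anew. The sorting looks at the changing bonds and at which of them share an atom, at nothing beyond in the molecule; the members hold up to 10 non-hydrogen atoms. The reactant is a five-membered cyclic ester, and its ring runs from C1 through C8, a methylene carbon and O5 to C7. C1 and C8 share the one carbon-carbon double bond of the ring, and the hydroxyl group makes C8 an enol carbon. C7 is the carbonyl carbon of the ester group: it bears the carbonyl oxygen and is bonded to C1 and to the ring oxygen O5. In the step, C7-O5 breaks and C8-O5 forms, while C8-C1 drops to a single bond and C7-C1 rises to a double bond. New in the product is a three-membered epoxide ring of C8, O5 and the methylene carbon. C8 now bears the hydroxyl group and C1 as well as its two ring partners, and C1, with its methyl group, is doubly bonded to C7, the central carbon of a ketene group. Both barriers are electronic energies in the gas phase, counted from the minimum at the reactant end of the path, on geometries from B3LYP-D3(BJ)/def2-SVP. Between B3LYP-D3(BJ)/def2-SVP and ωB97M-V/def2-TZVP this step's barrier moves by +1.3 kcal/mol: from 67.8 kcal/mol to 69.1 kcal/mol. The class's own record, 302 steps computed alike: a median move of +0.7 kcal/mol, eight of ten from -1.5 kcal/mol to +4.4 kcal/mol: this step lies inside that span. Here the allowance outweighs the class's median move, +0.7 kcal/mol; for a next step computed alike expect the barrier at ωB97M-V/def2-TZVP within 3.7 kcal/mol of its barrier at B3LYP-D3(BJ)/def2-SVP plus the class's median: in the class itself that held for eight of ten or more of the steps. If nothing is added, this step's barrier at B3LYP-D3(BJ)/def2-SVP is 1.3 kcal/mol off the one at ωB97M-V/def2-TZVP; with the median added the sum reads 68.5 kcal/mol and misses by 0.6 kcal/mol: within the allowance. This step belongs to the 302 steps counted.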